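What happens, bond by bond and in energy, when the step `COC(OC)[C@:6]1(C(F)(F)F)[CH2:4][C:8](=O)[O:7]1>>COC(OC)[C:6](C(F)(F)F)=[O:7].O=[C:8]=[CH2:4]` runs from left to right?

The answer starts from the drawn structures. C6 carries a trifluoromethyl group and a dimethoxymethyl group, and it is also bonded to the ring oxygen O7 and to the methylene carbon C4. C8 is a carbonyl carbon that stands between C4 and O7. The lactone ring of the reactant has four members. Read from left to right, C4-C6 breaks and O7-C8 breaks. C4-C8 rises to a double bond, and C6-O7 rises to a double bond. The atoms C4 and C8 leave in the ketene `C=C=O`, and the atoms C6 and O7 leave in the ketone `COC(OC)C(=O)C(F)(F)F`.

The step drawn here, read from left to right, is a [2+2] cycloreversion of a beta-lactone to a ketene and a carbonyl compound.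

From the structures one would expect the ring to come apart through a single saddle point, with the pi bonds of both fragments growing as the ring bonds stretch. The forecaster reasoned that stretching C4-C6 first would leave negative charge on C4 next to the carbonyl at C8. The positive end at C6 was thought to be supported by O7 as an oxocarbenium-like centre. The forecaster argued that stretching O7-C8 first would put negative charge on O7 and an acyl cation on C8 with no good support. C4-C6 should therefore break ahead of O7-C8. The forecaster judged that the trifluoromethyl group on C6 would pull electron density from the cationic end and raise the cost of that leading step. The dimethoxymethyl group was thought to offer only weak compensation. The forecaster expected the trifluoromethyl ketone to be a rather unstable carbonyl and the overall step to be uphill. An uphill step with one bond leading should have its transition state late on the path, with C4-C6 already long and O7-C8 only beginning to give way. The energy should climb to a single maximum whose height the forecaster estimated from these same arguments.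

Now the calculation. Unless something else is named, an energy here is an electronic energy at B3LYP-D3(BJ)/def2-SVP in the gas phase, and a barrier is counted from the minimum at the reactant end of the path. Bond orders are Wiberg bond orders in the IAO basis and charges are IAO charges.

The bonds to watch along the path are the two ring bonds C4-C6 and O7-C8. Where do they stand at the start of the stretch in which they change? 2% into the stretch of the path in which the bonds change, the electronic energy at B3LYP-D3(BJ)/def2-SVP in the gas phase stands at 13.2 kcal/mol above the minimum at the reactant end of the path; C4-C6 is 1.53 Å long (bond order 0.96), O7-C8 is 1.48 Å long (0.90).

The next place to look is the saddle point. Where on the stretch does it lie? The transition state lies at 56% of the stretch of the path in which the bonds change. Regarding position, the blind forecast that the transition state would be late holds: judged by how far the bond changes have come, the transition state is late.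

How high is that saddle point, and what do the two ring bonds look like there? 56% into the stretch of the path in which the bonds change, the electronic energy at B3LYP-D3(BJ)/def2-SVP in the gas phase stands at 53.3 kcal/mol above the minimum at the reactant end of the path; C4-C6 is 1.80 Å long (bond order 0.57), O7-C8 is 2.33 Å long (0.14). The climb comes out as a barrier of 53.3 kcal/mol in electronic energy above the minimum at the reactant end of the path at B3LYP-D3(BJ)/def2-SVP in the gas phase. Beside it stands a barrier of 54.2 kcal/mol in electronic energy above the minimum at the reactant end of the path at ωB97M-V/def2-TZVP//B3LYP-D3(BJ)/def2-SVP in the gas phase. The blind forecast of 48.0 kcal/mol for the barrier in electronic energy above the minimum at the reactant end of the path at B3LYP-D3(BJ)/def2-SVP in the gas phase came out 5.3 kcal/mol too low.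

Do the two ring bonds change together or one after the other? O7-C8 is half changed at 33% of the stretch of the path in which the bonds change, and C4-C6 is half changed at 60% of that stretch. At the transition state, C4-C6 is less advanced than O7-C8. As to the sequence, the blind forecast that C4-C6 would change before O7-C8 along the path does not hold: along the path C4-C6 lags behind O7-C8. The forecast that the path would run in one stage holds: along the path the bonds change in one stage.

Past the saddle point, the same two ring bonds are read once more, toward the close of the stretch. 98% into the stretch of the path in which the bonds change, the electronic energy at B3LYP-D3(BJ)/def2-SVP in the gas phase stands at 38.5 kcal/mol above the minimum at the reactant end of the path; C4-C6 is 2.45 Å long (bond order 0.10), O7-C8 is 2.77 Å long (0.02).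

At 98% of that stretch the path is not yet at its end: the energy there lies 4.9 kcal/mol above the minimum at the product end of the path. The calculation gives a 33.6 kcal/mol reaction energy in electronic energy between the minima at the two ends of the path at B3LYP-D3(BJ)/def2-SVP in the gas phase.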